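How high is the barrier when a thienyl group moves from boron to palladium? The step is drawn here: `[Pd+:6](<-[P:3](C)(C)C)(<-[OH:1][B-:5](O)(O)[c:2]1sccc1)[c:4]1ccccc1Nc1nc(nc2c1cccc2)SCc1ccc(C(F)(F)F)cc1>>[Pd:6]([c:2]1cccs1)([c:4]1c(cccc1)Nc1nc(nc2c1cccc2)SCc1ccc(C(F)(F)F)cc1)(<-[OH:1][B:5](O)O)<-[P:3](C)(C)C`

The change drawn is a transmetalation from a bound boronate. At the outset, palladium holds the phosphine, the aryl carbon C4 and the hydroxyl oxygen O1, while the aryl ring carries an amino link to a quinazoline with a benzyl thioether bearing a trifluoromethyl group. Boron B5 is a negatively charged borate centre that holds O1, further hydroxyl groups and C2 of the thienyl ring. OrbMol v2 (a neural network potential) provided the structures and energies. The phosphine is trimethylphosphine, bound through P3. Pd6-C2 forms and C2-B5 breaks. C2 already touches Pd6 at the start, though the drawing shows no bond between the two.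

The forecaster read the centre as a cationic square-planar palladium and took the four-membered arrangement of palladium, oxygen, boron and carbon as already preorganised, with little reorganisation needed. The thienyl ring was judged electron-rich next to sulfur and its carbon-boron bond polarised by the negative borate, which suggested that C2 would move readily. Against this stood two factors: C2 had to bind opposite the strongly donating phosphine, and the four-membered geometry was strained, so the forecaster settled on a modest barrier. At the transition state, the forecaster pictured the ring tilting until its face and ipso carbon bridged palladium and boron. The step also cancelled the charge separation between cationic palladium and anionic boron and built a full palladium-carbon bond, which argued for a clearly downhill course in the gas phase, though the weak oxygen donor and the lost donation from the borate oxygen were taken to limit the gain. For the saddle point, the forecaster expected the forming bond to be nearly complete and the breaking bond only partly stretched, a fairly early crossing.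

The potential imitates ωB97M-V with def2-TZVPD. The calculation begins with the arrangement of the donors. Around Pd6, C2 faces P3 and O1 faces C4 at the top. At the outset Pd6-C2 is 2.35 Å, at the top 2.15 Å, at the finish 2.05 Å. The guess for the forming bond at the transition state, 2.20 Å, proved 0.05 Å too long. At the outset C2-B5 is 1.65 Å, at the top 1.98 Å. The guess for the breaking bond at the saddle point, 1.85 Å, lay 0.13 Å too short. The tether through O1 survives the step, as the final drawing keeps this oxygen on both palladium and boron. B5-O1 goes from 1.55 Å through 1.48 Å at the top to 1.40 Å. At the outset Pd6-O1 is 2.14 Å, at the top 2.15 Å. Pd6-C4 passes from 1.99 Å through 1.98 Å at the top to 1.98 Å. The angle P3-Pd6-C2 goes from 175° at the top to 176° at the finish.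

The energies follow along the same path. Numbers mean gas-phase electronic energy, counted from the starting minimum, where nothing else is named. This step carries a barrier of 10.4 kcal/mol in electronic energy. The path began from a single initial conformer. For the barrier in electronic energy the forecast stood at 11.0 kcal/mol, 0.6 kcal/mol too high. Thermal terms give a free energy barrier of 9.8 kcal/mol at 298 K (low modes after Grimme). The profile also holds a barrier of 15.6 kcal/mol in electronic energy for the way back. The second minimum sits 5.2 kcal/mol below the first in electronic energy. The guess of -17.0 kcal/mol for end minus start in electronic energy came out 11.8 kcal/mol too low. The free energy of the step at 298 K comes to -5.9 kcal/mol. Only this step of the coupling was computed, starting from the bound boronate.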